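How high is the barrier for the step `Clc1cn2[c:6]([CH2:8]CC(N3CCC(CC3)(O)Cc3ccccc3)=O)c(-c3ccc(cc3)Cl)nc2cc1.c1cc2c(C([N:4](C2=O)[O:1])=O)cc1>>C(c1ccccc1)C1(CCN(CC1)C(C[CH:8][c:6]1c(nc2n1cc(Cl)cc2)-c1ccc(Cl)cc1)=O)O.c1ccc2c(C([N:4]([OH:1])C2=O)=O)c1`?

The drawing shows a hydrogen atom transfer to the phthalimide N-oxyl radical.

Reading the drawing: H8-O1 forms and C8-H8 breaks. H8 sits on C8 in the substrate and on O1 in the products. C8 has two neighbouring carbons. One is C6, a ring carbon of the fused bicycle, and the other is the methylene group bonded to the amide carbonyl. C6 belongs to the five-membered ring of that bicycle, where it is bonded to a ring nitrogen and to the carbon bearing the chlorophenyl group. On the other partner, O1 is the oxygen with the unpaired electron. It is bonded to N4, and N4 lies between the two carbonyl carbons of a five-membered ring fused to a benzene ring. In the product of the substrate, C8 carries one hydrogen and the unpaired electron. The hydroxyl and benzyl groups on the six-membered ring at the amide nitrogen carry no reacting labels.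

Open questions for later me: how far does H8 sit from each heavy atom at the saddle point? And what about the bonds next door, C8-C6 and N4-O1, both drawn as single bonds on each side: do their lengths change?

Take the breaking bond: the substrate has C8-H8 at 1.09 Å at the reactant end. The shared hydrogen shows an H8-O1 length of 1.31 Å and C8-H8 at 1.27 Å in the transition state. The finished hydroxyl group has H8-O1 of length 0.98 Å at the product end.

Now the bonds next door, one picture at a time. The computation shows C8-C6 measuring 1.49 Å at the reactant end and an N4-O1 distance of 1.25 Å at the start of the path. Beside these stand a C8-C6 distance of 1.43 Å at the saddle point and an N4-O1 distance of 1.32 Å at the saddle. The third picture has a C8-C6 separation of 1.37 Å at the end of the path and an N4-O1 distance of 1.37 Å at the end of the path.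

Back to the opening question, which needs energies. For these, gas-phase free energy (298 K and 1 atm, low modes treated after Grimme) is meant, counted from the complex of both partners. A neural network potential named OrbMol v2 produced coordinates and energies. The potential approximates ωB97M-V with def2-TZVPD. Each electronic energy includes a correction from a small network trained on similar steps at the potential's target DFT level. The hydrogen transfer comes out with a barrier of 13.7 kcal/mol. And where does the step finish? The two sides are separated by a reaction energy that comes to -1.8 kcal/mol from one end of the path to the other, where the products stay together as one complex. Only one starting arrangement and conformer of the partners was followed. The correction enters the electronic energy only, and the thermal terms are the potential's own.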